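The forecaster saw the drawing, the bonds that change, the level and the medium, and it saw none of the calculation's numbers. The step as drawn: `C[C:4](=[O:6])[C:7](C(F)F)=[C:5]=[O:10].CO[C:8]#[CH:2]>>CO[c:8]1[o:6][c:4](C)[c:7](C(F)F)[c:5](=[O:10])[cH:2]1`. As drawn, from left to right, this step is a [4+2] cycloaddition of an alpha-oxoketene with an alkyne to a 4H-pyran-4-one. Partner A is `C[C:4](=[O:6])[C:7](=[C:5]=[O:10])C(F)F`, which bears C4, C5, O6, C7 and O10, and partner B is `[CH:2]#[C:8]OC`, which bears C2 and C8.

Read the drawing atom by atom. C4 carries a methyl group and the carbonyl oxygen O6, and it is joined to C7. C7 carries the difluoromethyl group and a double bond to C5, and C5 is doubly bonded to O10. In the alkyne, C8 carries the methoxy group and a triple bond to the terminal carbon C2. Two bonds form, O6-C8 and C5-C2. Along the way C4-C7 rises to a double bond, while O6-C4 and C7-C5 each drop to a single bond and C2-C8 drops from a triple to a double bond. The product as drawn is a six-membered ring bearing the methoxy group, the methyl group, the difluoromethyl group and a ring carbonyl.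

The forecaster reasoned that the ketene carbon C5 was strongly short of electrons. It reasoned that the methoxy oxygen pushed density onto C2 and that C8 could best carry positive charge. The forecaster concluded that C2 would attack C5 first and that O6 would close onto C8 only late. At the transition state C5-C2 should therefore stand at an ordinary forming carbon-carbon separation. O6-C8 should stay much longer, with little bonding yet developed. The forecaster argued that a very good nucleophile was meeting an excellent electrophile in a strongly exergonic ring closure. The forecaster guessed a figure for the barrier above the complex on that argument, and it expected the transition state to sit early, closer to the complex than to the product.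

Start at the new carbon-carbon bond. The optimised saddle point has C5-C2 at 2.19 Å at the transition state. The forecast of 2.15 Å for C5-C2 came out 0.04 Å too short, which counts as a hit. The oxygen end of the new ring stands at O6-C8 at 2.67 Å, and the forecast of 2.70 Å for O6-C8 came out 0.03 Å too long, which counts as a hit. For scale, the finished ring has O6-C8 at 1.35 Å at the product end of the path and C5-C2 at 1.45 Å.

How far have these bonds come? By bond order is meant the Wiberg bond order in the IAO basis, by charge the IAO charge, at B3LYP-D3(BJ)/def2-SVP. In the same structure the calculation has C5-C2 with a bond order of 0.26 at the transition state and O6-C8 with a bond order of 0.02. C5-C2 has covered 23% of the way to its product bond order, and O6-C8 has covered 2% of the way to its product bond order. On average the two forming bonds stand at 12% of their change in bond order. The blind forecast that the transition state would be early holds: the transition state is early. As for the sequence, along the path O6-C8 lags behind C5-C2. Seen over the whole path, along the path the bonds change in one stage, with a synchronicity of 0.14 at the transition state.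

Next the charge on each partner. Partner B has given up 0.21 e of charge at the transition state, and partner A has taken up 0.21 e of charge at the transition state. Among the frontier orbitals, the gap from the HOMO of partner A to the LUMO of partner B at B3LYP-D3(BJ)/def2-SVP, 8.7 eV, is larger than the gap from the HOMO of partner B to the LUMO of partner A at B3LYP-D3(BJ)/def2-SVP, 4.5 eV.

What remains is the energy. What follows is free energy (low modes after Grimme, 1 M) at ωB97M-V/def2-TZVP on geometries from B3LYP-D3(BJ)/def2-SVP in the gas phase wherever nothing else is named, with each barrier counted from the complex of the two partners. On the cost of distortion, the electronic distortion energy of partner B at B3LYP-D3(BJ)/def2-SVP in the gas phase, 4.0 kcal/mol, is smaller than that of partner A, 15.8 kcal/mol. Against that cost stands an electronic interaction energy of -17.0 kcal/mol between the two distorted partners at the transition state at B3LYP-D3(BJ)/def2-SVP in the gas phase. Beyond the saddle point the ring closure ends with a reaction energy of -60.3 kcal/mol in free energy (low modes after Grimme, 1 M) between the minima at the two ends of the path at ωB97M-V/def2-TZVP//B3LYP-D3(BJ)/def2-SVP in the gas phase.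

Now the barrier from the complex itself. Keeping the structures of the saddle point and of the minima on both sides as B3LYP-D3(BJ)/def2-SVP gave them, the barrier in free energy (low modes after Grimme, 1 M) above the complex of the two partners in the gas phase is 11.0 kcal/mol at B3LYP-D3(BJ)/def2-SVP, 14.5 kcal/mol at M06-2X/def2-TZVP, 11.0 kcal/mol at PBE0-D3(BJ)/def2-TZVP, 15.3 kcal/mol at ωB97X-D/def2-TZVP and 14.8 kcal/mol at ωB97M-V/def2-TZVP. The blind forecast of 16.5 kcal/mol for the barrier in free energy (low modes after Grimme, 1 M) above the complex of the two partners at ωB97M-V/def2-TZVP//B3LYP-D3(BJ)/def2-SVP in the gas phase came out 1.7 kcal/mol too high, which counts as a hit.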